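Draw the two partners and look at what sits on the atoms that have to react. In `C[C:9](C)=[S+:4][O-:6]` C9 carries two methyl groups and a double bond to S4, and S4 carries O6, with a formal plus on sulfur and a formal minus on oxygen. In `CC(C)[C:1]#[CH:8]` the triple bond joins C1 and C8: C1 carries the isopropyl group and C8 carries one hydrogen.

The chain C9, S4, O6 has two open ends, and the alkyne has two carbons to offer. That gives two ways to pair them, and each closes a five-membered ring through S4. In the substituted carbon at carbon path, C9-C1 forms and O6-C8 forms: `C[C:9](C)=[S+:4][O-:6].CC(C)[C:1]#[CH:8]>>CC(C)[C:1]1=[CH:8][O:6][S:4][C:9]1(C)C`. In that ring C1, with its isopropyl group, is bonded directly to C9, with its two methyl groups. In the substituted carbon at oxygen path the pairing is swapped: C9-C8 forms and O6-C1 forms, and the product is `CC(C)[C:1]1=[CH:8][C:9](C)(C)[S:4][O:6]1`. Here C1 is bonded to O6, and C9 is bonded to C8, which keeps its hydrogen. On either path C9-S4 drops to a single bond and C1-C8 drops to a double bond.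

The forecaster reasoned that the filled orbital of the alkyne would feed the empty orbital of the sulfur unit. It reasoned that C9 would be the electrophilic end and O6 the nucleophilic end. It thought that the isopropyl group would put the large lobe of that orbital on C8 and leave C1 the more positive carbon. The forecaster judged that C9 should pair with C8 and O6 with C1. It argued that bringing C9 onto C1 would force two branched carbons together. It judged that putting the isopropyl group beside the small oxygen would be more comfortable. The forecaster expected that the substituted carbon at oxygen path would have the lower barrier, and that the gap would come to a figure it named in advance.

Energies are given in electronic energy at ωB97M-V/def2-TZVP//B3LYP-D3(BJ)/def2-SVP in the gas phase, unless something else is named, and a barrier is counted from the separated molecules. The blind forecast that the substituted carbon at oxygen path would have the lower barrier holds: the barrier in electronic energy above the separated molecules at ωB97M-V/def2-TZVP//B3LYP-D3(BJ)/def2-SVP in the gas phase on the substituted carbon at carbon path, 25.8 kcal/mol, is higher than that on the substituted carbon at oxygen path, 22.5 kcal/mol. As for the size of the split, the blind forecast of 2.5 kcal/mol for the gap by which the substituted carbon at oxygen path would lie below the other, both barriers taken in electronic energy above the separated molecules at ωB97M-V/def2-TZVP//B3LYP-D3(BJ)/def2-SVP in the gas phase, came out 0.8 kcal/mol too small, which counts as a hit.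

Now to the transition states themselves, where the reacting atoms form a ring of five atoms on each path. The bond orders are of Wiberg's kind, in the IAO basis, at B3LYP-D3(BJ)/def2-SVP. On the substituted carbon at carbon path the optimised structure has C9-C1 at 2.31 Å and O6-C8 at 2.06 Å at the transition state of the substituted carbon at carbon path. The two forming bonds have made 32% of their change in bond order on average. C9-C1 and O6-C8 are about equally far along at the transition state of the substituted carbon at carbon path. Turning to the substituted carbon at oxygen path, the saddle point shows C9-C8 at 2.15 Å and O6-C1 at 2.28 Å at the transition state of the substituted carbon at oxygen path. The two forming bonds have made 30% of their change in bond order on average.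

Setting the two paths side by side, the substituted carbon at oxygen path is favoured over the substituted carbon at carbon path, of the paths computed, and the barrier in electronic energy above the separated molecules at ωB97M-V/def2-TZVP//B3LYP-D3(BJ)/def2-SVP in the gas phase of the substituted carbon at oxygen path lies 3.3 kcal/mol below that of the substituted carbon at carbon path.

What separates the two saddle points? Start with how far each has come: the mean share of their change in bond order that the two forming bonds have made at the transition state of the substituted carbon at carbon path, 32%, and that at the transition state of the substituted carbon at oxygen path, 30%, are about the same. On position along the path, the transition state is early in both paths. Then comes the balance between the two forming bonds: the synchronicity at the transition state of the substituted carbon at oxygen path, 0.77, is smaller than that at the transition state of the substituted carbon at carbon path, 0.99.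

The two ring products can be set beside each other as well: the reaction energy in electronic energy between the separate, relaxed molecules of the two sides at ωB97M-V/def2-TZVP//B3LYP-D3(BJ)/def2-SVP in the gas phase on the substituted carbon at carbon path, -44.5 kcal/mol, is higher than that on the substituted carbon at oxygen path, -49.6 kcal/mol. For comparison, the barrier in electronic energy above the separated molecules at B3LYP-D3(BJ)/def2-SVP in the gas phase on the substituted carbon at carbon path, 15.7 kcal/mol, is higher than that on the substituted carbon at oxygen path, 12.5 kcal/mol.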